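`C[N+:8](=[CH2:1])[N-:3]C(=O)C(F)(F)F.COC(=O)[CH:2]=[CH2:7]>>COC(=O)[C@H:2]1[N:3](C(=O)C(F)(F)F)[N:8](C)[CH2:1][CH2:7]1`

`C[N+:8](=[CH2:1])[N-:3]C(=O)C(F)(F)F.CC(=O)N[CH:2]=[CH2:7]>>CC(=O)N[C@@H:2]1[N:3](C(=O)C(F)(F)F)[N:8](C)[CH2:1][CH2:7]1`

The two reactions shown share their class: either one, taken from left to right as drawn, is a 1,3-dipolar cycloaddition of an azomethine imine to an alkene.

The single change between the two structures is the group on C2 of the alkene: the methoxycarbonyl member has a methoxycarbonyl group there, bonded through its carbonyl carbon, and the acetamido member has an acetamido group, bonded through its nitrogen. The left-hand side of each reaction holds two separate molecules. One is common to both members, the azomethine imine: N8 carries a formal positive charge, a methyl group and a double bond to the methylene carbon C1, and it is bonded to N3, which carries a formal negative charge and a trifluoroacetyl group. The other is the alkene, with the double bond C7-C2; C7 is its methylene end. The right-hand side of each reaction holds one molecule, a five-membered ring with formal charges on none of its atoms. Its ring atoms, in sequence, are C2, N3, N8, C1 and C7. Two bonds form: C1-C7 and N3-C2. The two double bonds of the left-hand side are gone: C1-N8 drops to a single bond, and C7-C2 drops to a single bond. On the left-hand side the changed group stands on C2, an atom of the double bond. On the right-hand side it stands on C2 as well, now a ring carbon bonded to N3 and C7. In both members, then, the group sits directly on an atom whose bonds change.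

Two reaction energies within 1.0 kcal/mol of each other are too close to call; otherwise the more negative one is named as the lower; only the medium changes; the reaction energies stay electronic and at B3LYP-D3(BJ)/def2-SVP; the four numbers rest on the structures optimised in the gas phase; one definition serves both members: right-hand side less left-hand side, taken between the separate, relaxed molecules of the two sides.

In the gas phase the methoxycarbonyl member shows a reaction energy of -44.9 kcal/mol, the acetamido member one of -45.7 kcal/mol: a difference of 0.8 kcal/mol, too close to call.

For the reaction energy in a conductor-like polarizable continuum model of acetonitrile the calculation returns -40.0 kcal/mol for the methoxycarbonyl member and -37.8 kcal/mol for the acetamido member, so that the methoxycarbonyl member lies 2.2 kcal/mol lower.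

On paper, the acetamido member's reaction forwards and the methoxycarbonyl member's backwards add up to an exchange, whose energy is the acetamido member's reaction energy less the methoxycarbonyl member's.

On going from the gas phase to the conductor-like model of acetonitrile the reaction energy of the methoxycarbonyl member shifts by +4.9 kcal/mol, the one of the acetamido member by +7.9 kcal/mol: the difference goes from -0.8 kcal/mol to +2.2 kcal/mol, a change of 3.0 kcal/mol.

For this class the count runs over 288 pairs, which draw on 303 reactions: signs aside, the median is 5.5 kcal/mol for a reaction energy's shift and 0.8 kcal/mol for a difference's change, and 1.6 kcal/mol bounds the change in eight pairs out of ten; a lower member is named in the gas phase in 200 pairs; in the conductor-like model of acetonitrile that member stays lower in 165, gives way in 3, and the call is too close in 32; this pair is one of the pairs counted for the class.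

If a further pair from the class is to be judged, estimate the difference in the conductor-like model of acetonitrile by the one in the gas phase; eight times out of ten the two lie within 1.6 kcal/mol; in 165 of the 200 ranked pairs the lower member stays the same; one reaction energy alone shifts by 5.5 kcal/mol in the median, at least double the 0.8 kcal/mol of a difference; the accuracy of the continuum model is not what these counts test.

This pair: a change of 3.0 kcal/mol in the difference, outside the 1.6 kcal/mol that covers eight pairs in ten; no ranking can be given in the gas phase; in the conductor-like model of acetonitrile the methoxycarbonyl member is the lower.

How often such an estimate holds was counted on some computed cases of the class; for further cases it may hold less often.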